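`C[CH:4](C)[CH2:6][Se@:7](C)=[O:9]`

Three bonds have to be made or broken, H4-O9 forming, H4-C4 and C6-Se7 breaking, in the reaction `C[CH:4](C)[CH2:6][Se@:7](C)=[O:9]>>C[C:4](C)=[CH2:6].C[Se:7][OH:9]`. As drawn, from left to right, this step is a selenoxide syn elimination. The one molecule on the left, `C[CH:4](C)[CH2:6][Se@:7](C)=[O:9]`, is a selenoxide: Se7 is a stereocentre as drawn, carries one methyl group and holds O9 by a double bond. C6 is a methylene carbon bonded to Se7 and to C4, and C4 is a tertiary carbon with two methyl groups and H4. On the right stand two molecules. The alkene `[CH2:6]=[C:4](C)C` has C4 and C6 as its doubly bonded carbons: C4-C6 rises to a double bond. The other, `C[Se:7][OH:9]`, is a selenenic acid, in which O9 is singly bonded to Se7 and carries the former H4. The two carbons that each lose a bond are neighbours, and the oxygen that takes H4 stands on the selenium that C6 parts from. Each reaction energy is the difference between the separate, relaxed molecules of the two sides: what the product side has, less what the reactant side has; throughout this class one molecule becomes two; the level is B3LYP-D3(BJ)/def2-SVP in the gas phase, for geometries and harmonic frequencies too; each species counts as an ideal gas at 1 atm, 298.15 K. In electronic energy the reaction energy is -0.9 kcal/mol, in free energy -15.9 kcal/mol: this step's correction comes to -15.0 kcal/mol. One molecule ends as two, so vibration has turned into free motion: the entropy term alone comes to -13.0 kcal/mol; the rest of the correction, -2.0 kcal/mol, is zero-point energy and thermal enthalpy. Leaving the class aside and counting all 8,144 computed steps in which one molecule becomes two, none larger than 24 non-hydrogen atoms, -15.1 kcal/mol is the median correction, and from -17.1 kcal/mol to -13.3 kcal/mol lie four in five; where no class is known, take 15.1 kcal/mol off the electronic reaction energy and keep a margin of 2.0 kcal/mol. That margin comes from the steps counted, most of which lose a small molecule, and does not hold for every class: many steps that split a molecule take off about 18 kcal/mol. For the 106 steps counted in this class alone the correction has a median of -15.1 kcal/mol and spans -16.4 kcal/mol to -14.1 kcal/mol in four cases of five; the step told here stands inside that range. For a further step of the class: take 15.1 kcal/mol off its electronic reaction energy to obtain the one in free energy; margin 1.3 kcal/mol (how far that range reaches from its median); the two margins come from how far the corrections scatter; the error of the level itself is in neither. For this step the coarser estimate is -16.0 kcal/mol, the computed value -15.9 kcal/mol: 0.1 kcal/mol away, inside the coarser rule's margin of 2.0 kcal/mol. With the class known, -0.9 kcal/mol less 15.1 kcal/mol comes to -16.0 kcal/mol, which leaves 0.1 kcal/mol to the computed -15.9 kcal/mol, inside the class's margin of 1.3 kcal/mol; here the two rules come equally near.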